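`[H]/N=C/[C:9](C)([N:1]=[C:2]=N)[CH2:5]C`

C9 is the quaternary carbon here: it carries a methyl group, the ethyl group through C5, an aldimine group and N1. N1 is the inner nitrogen of the carbodiimide unit, and C2 is that unit's central carbon. C2 carries only its two nitrogens. The step as drawn: `[H]/N=C/[C:9](C)([N:1]=[C:2]=N)[CH2:5]C>>[H]\N=[C:2](/[N:1]=[C:9](C)\C=N\[H])[CH2:5]C`. So C5 moves off C9 and onto C2. C5-C2 forms and C5-C9 breaks, while C9-N1 rises to a double bond and C2-N1 drops to a single bond. At the transition state C5, C9, N1 and C2 make up a ring of four atoms.

From the structures one would expect an alkyl carbon to swing between the two ends of an aza-allyl unit. The forecaster reasoned that such a shift would have no good orbital pathway for a tight transit. The forecaster pictured the ethyl group held away from both C9 and C2 at the transition state. The forecaster judged that the aldimine group, the methyl group and N1 would stabilise the C9 fragment and keep the barrier from being prohibitive. The poor geometry of a four-centre shift would still weigh on the barrier. C5-C9 was expected to break ahead of C5-C2 forming, since C9 should loosen before the new bond had formed appreciably. The transition state should be central, with C5 about equidistant from C9 and C2. The motion should cross a single saddle with no intermediate-like region.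

Conventions for these notes: energies are given in electronic energy at B3LYP-D3(BJ)/def2-SVP in the gas phase, unless something else is named, and a barrier is counted from the minimum at the reactant end of the path. Bond orders are Wiberg bond orders in the IAO basis.

Start with C5, looking at C5-C2 and C5-C9. 23% into the stretch of the path in which the bonds change, the electronic energy at B3LYP-D3(BJ)/def2-SVP in the gas phase stands at 51.0 kcal/mol above the minimum at the reactant end of the path; C5-C2 is 2.54 Å long (bond order 0.02), C5-C9 is 2.14 Å long (0.75).

Where does the transition state lie? The transition state lies at 65% of the stretch of the path in which the bonds change.

How high is that saddle? The calculation gives a barrier of 91.0 kcal/mol in electronic energy above the minimum at the reactant end of the path at ωB97M-V/def2-TZVP//B3LYP-D3(BJ)/def2-SVP in the gas phase. Beside it stands a barrier of 85.2 kcal/mol in electronic energy above the minimum at the reactant end of the path at B3LYP-D3(BJ)/def2-SVP in the gas phase. The blind forecast of 37.0 kcal/mol for the barrier in electronic energy above the minimum at the reactant end of the path at B3LYP-D3(BJ)/def2-SVP in the gas phase lies 48.2 kcal/mol under the calculated value.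

Do C5-C9 and C5-C2 change together or one after the other? C5-C9 is half changed at 52% of the stretch of the path in which the bonds change, and C5-C2 is half changed at 70% of that stretch. At the transition state, C5-C2 is less advanced than C5-C9. The blind forecast that C5-C9 would change before C5-C2 along the path has the numbers leaning in its favour: they put C5-C9 ahead, though not by enough on every measure for a firm call.

How far have the two bonds moved at the saddle? The blind forecast that the transition state would be central holds: the two forming and breaking bonds have made 56% of their change in bond order at the transition state, on average: by that measure (under 40% early, over 60% late) it is central; where it lies on the way, in per cent of the stretch, is another measure.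

The profile: the blind forecast that the path would run in one stage holds: the path runs in one stage.

Now C5-C2 again, with C5-C9 beside it. 75% into the stretch of the path in which the bonds change, the electronic energy at B3LYP-D3(BJ)/def2-SVP in the gas phase stands at 81.0 kcal/mol above the minimum at the reactant end of the path; C5-C2 is 2.09 Å long (bond order 0.61), C5-C9 is 2.47 Å long (0.10).

At 75% of that stretch the path is not yet at its end: the energy there lies 83.2 kcal/mol above the minimum at the product end of the path. The step carries a -2.2 kcal/mol reaction energy in electronic energy between the minima at the two ends of the path at B3LYP-D3(BJ)/def2-SVP in the gas phase.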